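`CO[C@@:7]12[CH:3]=[CH:1][C@@H:10]([C:2](=O)[O:8]1)[C:5](C)=[CH:6]2`

The bridgehead atom C7 carries a methoxy group and the ester oxygen O8. The other bridgehead atom, C10, carries one hydrogen and the carbonyl carbon C2, and its ring neighbour C5 carries a methyl group. The unit C2-O8 spans C10 and C7, and the six-membered carbocycle holds two double bonds, C1-C3 and C5-C6. The reaction as drawn runs `CO[C@@:7]12[CH:3]=[CH:1][C@@H:10]([C:2](=O)[O:8]1)[C:5](C)=[CH:6]2>>CO[c:7]1[cH:3][cH:1][cH:10][c:5](C)[cH:6]1.O=[C:2]=[O:8]`. The step drawn here, read from left to right, is a retro-Diels-Alder loss of carbon dioxide from the bicyclic adduct of a 2-pyrone and an alkyne. Two bonds break, C10-C2 and C7-O8. The atoms C2 and O8 leave in carbon dioxide, and the six-membered ring that remains is a benzene ring with the methoxy group on C7 and the methyl group on C5.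

The forecaster reasoned that the gain of the benzene ring and of carbon dioxide would supply a very large driving force, and that such a fragmentation should have an early transition state. Stretching C7-O8 should build positive character at C7 for the methoxy oxygen to relieve. The forecaster judged that breaking C10-C2 would offer no comparable relief. The forecaster concluded that C7-O8 would change before C10-C2 in a single stage. No intermediate should appear, because a zwitterionic or diradical species would simply collapse to the product. The forecaster argued that the methoxy group would lower the cost of the leading scission and that the pull toward the benzene ring would carry the system forward.

Along the path, here the level is B3LYP-D3(BJ)/def2-SVP in the gas phase, energies are told in electronic energy and a barrier is measured from the minimum at the reactant end of the path, save where something else is named. By bond order is meant the Wiberg bond order in the IAO basis, by charge the IAO charge. Where does the transition state lie? 29% of the stretch of the path in which the bonds change lies before the transition state. The bonds to look at there are C10-C2 and C7-O8: once 29% of the stretch of the path in which the bonds change lies behind, the electronic energy at B3LYP-D3(BJ)/def2-SVP in the gas phase has come to 6.3 kcal/mol above the minimum at the reactant end of the path; C10-C2 measures 1.65 Å (bond order 0.76), C7-O8 measures 1.91 Å (0.43). How high is the barrier? The calculation yields a barrier of 10.1 kcal/mol in electronic energy above the minimum at the reactant end of the path at ωB97M-V/def2-TZVP//B3LYP-D3(BJ)/def2-SVP in the gas phase. Beside it stands a barrier of 6.3 kcal/mol in electronic energy above the minimum at the reactant end of the path at B3LYP-D3(BJ)/def2-SVP in the gas phase. The blind forecast of 24.0 kcal/mol for the barrier in electronic energy above the minimum at the reactant end of the path at B3LYP-D3(BJ)/def2-SVP in the gas phase proved 17.7 kcal/mol too high.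

Do the two breaking bonds change together or one after the other? The blind forecast that C7-O8 would change before C10-C2 along the path holds: along the path C7-O8 changes before C10-C2. C7-O8 reaches half of its change at 31% of the stretch of the path in which the bonds change, and C10-C2 reaches half of its change at 57% of that stretch. At the transition state, C7-O8 is further along than C10-C2. As to the position of the saddle point, the blind forecast that the transition state would be early holds: the two breaking bonds have made 32% of their change in bond order at the transition state, on average: by that measure (under 40% early, over 60% late) it is early; where it lies on the way, in per cent of the stretch, is another measure. The blind forecast that the path would run in one stage holds: the path runs in one stage. Attention returns to C10-C2 and C7-O8: once 99% of the stretch of the path in which the bonds change lies behind, the electronic energy at B3LYP-D3(BJ)/def2-SVP in the gas phase has come to 26.5 kcal/mol below the minimum at the reactant end of the path; C10-C2 measures 2.42 Å (bond order 0.08), C7-O8 measures 2.41 Å (0.02). The path goes on beyond the point at 99% of that stretch: the energy there is still 23.8 kcal/mol above the minimum at the product end of the path. The calculation gives a reaction energy that comes to -50.3 kcal/mol in electronic energy between the minima at the two ends of the path at B3LYP-D3(BJ)/def2-SVP in the gas phase.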